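Only one thing differs between these two reactions, and that is a group on the aldehyde: `O=CCC(F)F` carries a difluoromethyl group on its methylene, and `O=CCc1ncco1` carries an oxazol-2-yl group in that place. Each aldehyde meets the furan `C=C/C=C/[c:2]1[cH:8][cH:7][cH:5]o1`, whose ring holds a chain of two double bonds on C2. The difluoromethyl case is drawn as `C=C/C=C/[c:2]1o[cH:5][cH:7][cH:8]1.FC(F)C[CH:6]=[O:1]>>C=C/C=C/[C@@:2]12O[C@@H:5]([CH:7]=[CH:8]1)[C@H:6](CC(F)F)[O:1]2`.

Reading the drawing as I would at my desk, two bonds form. C5-C6 joins a ring carbon of the furan to the aldehyde carbon. C2-O1 joins the ring carbon with the chain to the aldehyde oxygen. C6-O1 drops to a single bond. C5-C7 and C8-C2 drop to single bonds too, and C7-C8 rises to a double bond. The furan oxygen stays bonded to C2 and C5, and the product is a bridged bicycle. The oxazol-2-yl case gives `C=C/C=C/[C@@]12C=C[C@@H](O1)[C@@H](Cc1ncco1)O2`.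

Now, where is the change? The varied group sits on neither atom that gains a bond, and on neither neighbour of those atoms in the ring. It hangs on the methylene attached to C6, one carbon away from the reacting atoms. What does a swap at that distance do to the barrier? Does anything change at C6, the reacting carbon carrying that side chain? Does anything change at the oxygen on the far side of the aldehyde?

Energies come in here: unless something else is named, an energy here is an electronic energy at ωB97M-V/def2-TZVP on geometries from B3LYP-D3(BJ)/def2-SVP in the gas phase and a barrier is counted from the separated molecules. In the calculation, from the difluoromethyl member to the oxazol-2-yl member the barrier in electronic energy above the separated molecules at ωB97M-V/def2-TZVP//B3LYP-D3(BJ)/def2-SVP in the gas phase goes down by 1.1 kcal/mol, from 22.7 kcal/mol to 21.6 kcal/mol.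

Next come the transition states, one member at a time. By bond order is meant the Wiberg bond order in the IAO basis, at B3LYP-D3(BJ)/def2-SVP. C6 carries the side chain, and that points me to C5-C6 to begin with, then on to C2-O1. Which of the two new bonds has come further in the difluoromethyl case? At the transition state of the difluoromethyl member, C2-O1 is less advanced than C5-C6. And with the oxazol-2-yl group in place? C5-C6 is further along than C2-O1 at the transition state of the oxazol-2-yl member.

How long are these two bonds at the saddle point, and how much of its change in bond order has each one made? Setting the optimised structures side by side, the two members are about the same in the C5-C6 distance, the C2-O1 distance, the share of its change in bond order that C5-C6 has made and the share of its change in bond order that C2-O1 has made, all at the transition state. Where along the path does the saddle point stand? The transition state is central in both members.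

That leaves the end of the step, the bicycles against their starting molecules: the reaction energy in electronic energy between the separate, relaxed molecules of the two sides at ωB97M-V/def2-TZVP//B3LYP-D3(BJ)/def2-SVP in the gas phase for the difluoromethyl member, 2.6 kcal/mol, and that for the oxazol-2-yl member, 2.0 kcal/mol, are about the same.

One last look at the barriers, this time from the method that supplied the geometries: the barrier in electronic energy above the separated molecules at B3LYP-D3(BJ)/def2-SVP in the gas phase for the difluoromethyl member, 21.6 kcal/mol, and that for the oxazol-2-yl member, 21.0 kcal/mol, are about the same.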